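Put yourself where the forecaster stood. It could see the structures, the bonds that change, the level, the medium and the question asked, and it could see no number from the calculation. The reaction lay in front of it as `C[Si](C)(C)[c:2]1[cH:1][cH:6]c(=O)o[cH:7]1.[CH:5]#[CH:4]>>C[Si](C)(C)[C:2]1=[CH:1][C@@H:6]2C(=O)O[C@H:7]1[CH:4]=[CH:5]2`. As drawn, from left to right, this step is a Diels-Alder reaction of a 2-pyrone with an alkyne. To fix the names, partner A is `C[Si](C)(C)[c:2]1[cH:1][cH:6]c(=O)o[cH:7]1`, which bears C1, C2, C6 and C7, and partner B is `[CH:5]#[CH:4]`, which bears C4 and C5.

Read the drawing with me. Partner A is a ring of six atoms. The ring oxygen stands on C7 and the carbonyl carbon on C6, while the trimethylsilyl group stands on C2. Two bonds form, C6-C5 and C7-C4. In the product the ester group is a bridge. C1-C2 is drawn double in the product, and C5-C4 is drawn double there and triple in partner B.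

What would you reason from this alone? The forecaster reasoned that the pyrone ring would have to give up part of its stabilization. It thought acetylene a poor partner because it carried no polarizing substituent. It argued that the entropy lost in bringing two molecules together would add to the free-energy cost. The forecaster concluded that all three would raise the barrier. The forecaster reasoned that any asymmetry had to come from partner A, since acetylene was symmetric. It mistook C7 for the more electron-rich end because the ring oxygen sat on it, though that oxygen in fact enriches the far end, C6. It expected the bond at C7 to be a little shorter than the bond at C6. The forecaster pictured the transition state as central because the ring would be disrupted only in part and the new bonds would still be long.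

Now the calculation. What shape has the path? The path runs in one stage. The optimised structure has C6-C5 measuring 2.27 Å at the transition state. The forecast of 2.28 Å for C6-C5 is 0.01 Å longer than the calculated value and counts as a hit. On the side of the ring oxygen, you find C7-C4 measuring 2.17 Å. The forecast of 2.20 Å for C7-C4 is 0.03 Å longer than the calculated value and counts as a hit.

How far have these bonds come? Charges are IAO charges and bond orders are Wiberg bond orders in the IAO basis, at B3LYP-D3(BJ)/def2-SVP. The calculation gives C6-C5 with a bond order of 0.32 at the transition state and C7-C4 with a bond order of 0.36. Inside partner B you read C5-C4 with a bond order of 2.52. The ring of partner A has C1-C2 with a bond order of 1.43, C6-C1 with a bond order of 1.41 and C2-C7 with a bond order of 1.36. Put as progress, the two forming bonds have made 34% of their change in bond order on average. The blind forecast that the transition state would be central does not hold: the saddle point is early.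

Now for the energies. What follows is free energy (low modes after Grimme, 1 atm) at ωB97M-V/def2-TZVP on geometries from B3LYP-D3(BJ)/def2-SVP in the gas phase wherever nothing else is named, with each barrier counted from the separated molecules. Which pair of frontier orbitals stands closer? The gap from the HOMO of partner B to the LUMO of partner A at B3LYP-D3(BJ)/def2-SVP, 6.2 eV, is smaller than the gap from the HOMO of partner A to the LUMO of partner B at B3LYP-D3(BJ)/def2-SVP, 7.5 eV. And what goes into the climb to the saddle point? The 19.5 kcal/mol of electronic energy to distort partner A, the 12.1 kcal/mol of electronic energy to distort partner B and the electronic interaction energy of -12.8 kcal/mol between them add up to the barrier of 18.8 kcal/mol in electronic energy above the separated molecules at B3LYP-D3(BJ)/def2-SVP in the gas phase. For the step from one side to the other, you get a reaction energy in free energy (low modes after Grimme, 1 atm) between the separate, relaxed molecules of the two sides at ωB97M-V/def2-TZVP//B3LYP-D3(BJ)/def2-SVP in the gas phase that comes to -24.6 kcal/mol. And the free-energy climb itself? The calculation arrives at a barrier of 34.3 kcal/mol in free energy (low modes after Grimme, 1 atm) above the separated molecules at ωB97M-V/def2-TZVP//B3LYP-D3(BJ)/def2-SVP in the gas phase. The blind forecast of 29.0 kcal/mol for the barrier in free energy (low modes after Grimme, 1 atm) above the separated molecules at ωB97M-V/def2-TZVP//B3LYP-D3(BJ)/def2-SVP in the gas phase lies 5.3 kcal/mol under the calculated value.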